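`C/[N:4]=[N+:2](\C)[N-:6]C(=O)C(F)(F)F.CO[C:5](C)=[CH2:8]>>CO[C@@:5]1(C)[N:6](C(=O)C(F)(F)F)[N:2](C)[N:4](C)[CH2:8]1`

`CC(=O)[N-:6]/[N+:2](C)=[N:4]/C.CO[C:5](C)=[CH2:8]>>CO[C@:5]1(C)[N:6](C(C)=O)[N:2](C)[N:4](C)[CH2:8]1`

One class holds both reactions shown: taken from left to right as drawn, either one is a 1,3-dipolar cycloaddition of an azimine to an alkene.

The trifluoroacetyl member and the acetyl member have the same alkene on the left-hand side, with a methoxy group and a methyl group on C5 and a methylene end at C8. Each also has, as its second molecule, a chain of three nitrogens, N4, N2 and N6, with a methyl group on N4 and another on N2. In that chain N4 and N2 are joined by a double bond, N2 carries a formal plus charge and N6 a formal minus charge. On the right-hand side of each reaction stands one molecule, a five-membered ring made of C5, N6, N2, N4 and C8, with no formal charges left. Reading across, the right-hand side has two bonds that the left-hand side lacks: N4-C8 forms and N6-C5 forms. No bond is gone outright, but N4-N2 drops to a single bond and C8-C5 drops to a single bond.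

The one change from member to member is the group on N6. The trifluoroacetyl member has a trifluoroacetyl group there, the acetyl member an acetyl group. On both sides of both reactions the carbonyl carbon of that group is bonded directly to N6, an atom that gains a new bond. The three fluorines of the one group and the three matching hydrogens of the other stand two carbons away from N6.

Lower means further towards the negative; at 1.0 kcal/mol or less apart, two reaction energies are too close to call; a reaction energy is, for both members, the difference between the separate, relaxed molecules of the two sides, left-hand side subtracted from right-hand side; the same structures, optimised at B3LYP-D3(BJ)/def2-SVP, are used for both kinds of energy, and the harmonic frequencies come from that level; the reaction energies compared come from the single level B3LYP-D3(BJ)/def2-SVP, for the gas phase; each free energy is that of ideal gases at 1 atm and 298.15 K; two molecules end as one in both reactions: translation and rotation are given up for vibration, a loss of entropy that the free energy counts and the electronic energy does not.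

For the reaction energy in electronic energy the calculation returns -43.1 kcal/mol for the trifluoroacetyl member and -43.9 kcal/mol for the acetyl member; the two differ by 0.8 kcal/mol: too close to call.

The trifluoroacetyl member has a reaction energy of -23.1 kcal/mol in free energy, the acetyl member one of -24.7 kcal/mol: the acetyl member is lower in reaction energy by 1.6 kcal/mol.

Subtracting the trifluoroacetyl member's reaction energy from the acetyl member's gives the energy of a formal exchange: the acetyl member's reaction forwards, the trifluoroacetyl member's backwards.

From electronic energy to free energy, +20.0 kcal/mol is the shift of the trifluoroacetyl member's reaction energy and +19.2 kcal/mol that of the acetyl member's: the difference goes from -0.8 kcal/mol to -1.6 kcal/mol, a change of 0.8 kcal/mol.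

Within the class (289 counted pairs from 214 reactions), the median shift of a reaction energy is 19.2 kcal/mol in size, the median change of a difference 0.6 kcal/mol; eight in ten differences change by 1.0 kcal/mol or less; ranking is possible in electronic energy for 224 pairs: in free energy the ranking comes out the same in 208, opposite in none, too close to call in 16; the pairs counted for the class include this pair.

Given a further pair from this class, take the difference as it stands in electronic energy and use that value in free energy: eight pairs out of ten stay within 1.0 kcal/mol; of the 224 ranked pairs the ranking survives in 208; for a single reaction energy the median shift is 19.2 kcal/mol: at least twice a difference's 0.6 kcal/mol; agreement between the two settings is counted; the accuracy of the harmonic treatment is a separate matter.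

This pair's own difference changes by 0.8 kcal/mol between the two settings, within the rule's 1.0 kcal/mol; no ranking can be given in electronic energy; in free energy the acetyl member is the lower.

How often such an estimate holds was counted on some computed cases of the class; for further cases it may hold less often.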